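`COC(=O)c1ccc([CH2:9][CH2:1][O:3][CH:4]=[O:6])cc1`

H9-O6 forms, H9-C9 breaks and C1-O3 breaks in `COC(=O)c1ccc([CH2:9][CH2:1][O:3][CH:4]=[O:6])cc1>>COC(=O)c1ccc([CH:9]=[CH2:1])cc1.[O:3]=[CH:4][OH:6]`. The step drawn here, read from left to right, is an ester pyrolysis (syn elimination of an acid from a carboxylic or carbonic ester).

Notes on the reactant, `COC(=O)c1ccc([CH2:9][CH2:1][O:3][CH:4]=[O:6])cc1`: a formate ester on a two-carbon chain, and the chain hangs off a benzene ring. The ring is para-disubstituted, with the chain on one carbon and a methyl ester group on the opposite one. C9 is the benzylic carbon, bonded to the ring, to C1, to H9 and to one further hydrogen. C1 is a methylene carbon with two hydrogens of its own, and it is also bonded to C9 and O3. O3 links C1 to C4. C4 is the formyl carbon: it carries one hydrogen, its single bond to O3 and its double bond to O6. O6 is the carbonyl oxygen, bonded to C4 alone.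

Now the changes, all in the same step. H9 goes from carbon to oxygen: H9-C9 breaks and H9-O6 forms. C1-O3 breaks as well. C9-C1 rises to a double bond. On the formate side, O3-C4 rises to a double bond and C4-O6 drops to a single bond. At the saddle point, H9, C9, C1, O3, C4 and O6 form a ring of six atoms.

What is new in `[CH2:1]=[CH:9]c1ccc(C(=O)OC)cc1` is the vinyl group, with C1 as its terminal methylene. In `[O:3]=[CH:4][OH:6]`, O3 is now the carbonyl oxygen, and O6 is a hydroxyl oxygen bearing the former H9.

The geometries come from B3LYP-D3(BJ)/def2-SVP; the barriers, electronic energies in the gas phase, count from the reactant at its lowest located minimum. 45.1 kcal/mol at B3LYP-D3(BJ)/def2-SVP, 49.8 kcal/mol at ωB97M-V/def2-TZVP: this step's barrier moves by +4.7 kcal/mol between the two. In its class, 151 steps computed alike, the same change comes to +4.6 kcal/mol in the median and to between +3.5 kcal/mol and +6.4 kcal/mol in eight of ten: this step lies inside that span. A next step of this class computed alike: its barrier at B3LYP-D3(BJ)/def2-SVP plus the class's median, give or take 1.8 kcal/mol, is what to expect at ωB97M-V/def2-TZVP: it held in eight of ten or more of these steps. This step's own sum, 49.7 kcal/mol, misses its barrier at ωB97M-V/def2-TZVP by 0.1 kcal/mol: within the allowance; taken as it is, the barrier at B3LYP-D3(BJ)/def2-SVP misses that at ωB97M-V/def2-TZVP by 4.7 kcal/mol; this step is one of the 151 steps counted.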